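Look at the groups on and next to the reacting atoms in `[H]/N=C(\C)[C:6]1=[CH:4][CH2:1]/[C:8]1=N/[H]>>[H]/N=C(\C)[C:6]([CH:4]=[CH2:1])=[C:8]=N`: C6 carries an iminoethyl group, which is a carbon bearing a methyl group and a double bond to a nitrogen with one hydrogen; C8 carries a double bond to a second nitrogen, also with one hydrogen; C4 bears one hydrogen and C1 bears two. The bonds that change in this step: a carbon-carbon bond breaks, two carbon-carbon single bonds become double bonds and a carbon-carbon double bond becomes a single bond; the members of its class, steps that start from one molecule, drawn from a public data set and recomputed here, share this pattern. Of a structure only the changing bonds, and which of them have an atom in common, decide on membership; 10 non-hydrogen atoms is the largest member's size. What is the reactant? It is a substituted cyclobutene: C1, C4, C6 and C8 make up a ring of four carbons, and the one double bond of that ring joins C4 and C6. Where do the two nitrogen-bearing substituents stand? They stand on neighbouring ring carbons, C6 and C8, and C1 is the methylene carbon of the ring, bound to C8. Which bond is lost? C1-C8 breaks, and this opens the ring. C1-C4 rises to a double bond, C6-C4 drops to a single bond, and C8-C6 rises to a double bond. What do you find in the product? It is an open chain, a ketenimine. C6 now bears a vinyl group made of C4 and C1, with C1 as its methylene end, and C8 has two double bonds, one to C6 and one to its nitrogen. The two barriers told here count from the minimum at the reactant end of the path; in this class one molecule passes through the saddle point; all at B3LYP-D3(BJ)/def2-SVP, geometries and harmonic frequencies too, as an ideal gas at 298.15 K and 1 atm. The Gibbs free energy of activation is the electronic barrier plus the changes in zero-point energy and thermal enthalpy, plus the entropy term, which is minus the temperature times the change in entropy. The electronic barrier of this step, 34.3 kcal/mol, becomes 31.7 kcal/mol in free energy: the correction amounts to -2.6 kcal/mol. One molecule keeps its translation and nearly all its rotation: the entropy term alone comes to -0.2 kcal/mol. 35 steps of the class are counted: their median correction is -1.6 kcal/mol, and four of five run from -2.6 kcal/mol to -1.0 kcal/mol; this step's correction lies at the lower end of that range. An estimate for a further step of the class: its electronic barrier with 1.6 kcal/mol taken off, give or take 1.0 kcal/mol; at least four counted steps in five bear that out. On this step the rule predicts 32.7 kcal/mol, the calculation finds 31.7 kcal/mol, 1.0 kcal/mol away, inside the margin.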